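Let us begin at the board with what sits on the reacting atoms in `CC(=O)O[C@@H:9]1[C@H]([C@H](NC(NNc2ccc(F)cc2)=S)O[C@@H]([C@H]1OC(=O)C)COC(=O)C)OC(=O)C.[N:2]1([O:7])C(=O)c2c(cccc2)C1=O>>c1cc(NNC(N[C@@H]2O[C@H](COC(=O)C)[C@@H](OC(C)=O)[C:9]([C@H]2OC(C)=O)OC(C)=O)=S)ccc1F.C1(=O)c2ccccc2C(=O)[N:2]1[OH:7]`. C9 belongs to the six-membered sugar ring, and it carries H9 and an acetoxy group. Each of its two ring neighbours carries an acetoxy group as well. On the other partner, O7 sits on N2, and N2 stands between two carbonyl groups in a five-membered ring. Between the two sides of the arrow, we see C9-H9 break and H9-O7 form. The drawing shows a hydrogen atom transfer to the phthalimide N-oxyl radical.

What should we look for from these structures alone? The forecaster had the drawings, the bonds that change, the method and the questions, but no number. The forecaster reasoned that the new oxygen-hydrogen bond would be weak for its kind and that the carbon-hydrogen bond on C9 would be stronger. That should make the step uphill. The forecaster argued that the acetoxy groups on the neighbouring carbons would make this hydrogen electron poor. An electrophilic oxyl should then lack charge-transfer help at the saddle point, and the barrier should rise. C9 should also have to flatten somewhat. The forecaster pictured the thiourea and hydrazine nitrogen-hydrogen groups binding the oxyl, and it reasoned that part of that binding would be lost at the transition state. The forecaster concluded that an uphill step should have a late transition state, with H9 nearer O7 than C9.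

Now let us put the bonds on the board. The calculation returns C9-H9 at 1.09 Å at the reactant end and H9-O7 measuring 0.98 Å at the path's end. The optimised structure in between has lengths of 1.18 Å for H9-O7 and 1.35 Å for C9-H9 at the transition state. For the forming bond, the guess of 1.18 Å for H9-O7 came out right to the printed digit. The forecast of 1.33 Å for C9-H9 turned out 0.02 Å too short. The N-oxyl partner deserves a glance too, and we note N2-O7 measuring 1.25 Å at the start of the path, N2-O7 measuring 1.33 Å at the saddle point and N2-O7 measuring 1.37 Å at the end of the path.

What is the barrier, and where does the step finish? The source of both energies and geometries is a neural network potential, OrbMol v2. The potential aims to copy ωB97M-V with def2-TZVPD. A small network trained on like steps at the potential's target DFT level corrected each electronic energy. The zero is the two partners' complex, with gas-phase electronic energy. We arrive at a 29.6 kcal/mol barrier. The blind forecast of 20.0 kcal/mol for the barrier turned out 9.6 kcal/mol too low. For the step as a whole, we write down a reaction energy that comes to 15.2 kcal/mol between the two end minima, where the products lie together as one complex. The start is one located arrangement of the partners, in one conformer, which need not be the lowest. Electronic energies include no zero-point energy, while a hydrogen moves in this step. Not drawn is a hydrogen bond at the end, from the former H9 to a carbonyl oxygen (three bonds from C9).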